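The reactant `Cn1[n:9][cH:5][cH:6][n:4]1` is a five-membered ring of three nitrogen atoms and two carbon atoms. The central nitrogen carries a methyl group and is bonded on either side to N9 and N4. N9 is joined to C5, N4 to C6, and the two carbon atoms, each bearing one hydrogen, are joined to each other and complete the ring. H5 is the hydrogen on C5. In the product `[C-:5]#[N+:9]N(C)[N:4]=[CH2:6]` the ring is open: the methylated nitrogen still holds N9 and N4, N9 now carries C5 as the terminal carbon of an isocyanide group with formal charges on both atoms, and C6 has become a methylene end. The labelled reaction is `Cn1[n:9][cH:5][cH:6][n:4]1>>CN([N+:9]#[C-:5])[N:4]=[CH2:6]`. Reading the two structures against each other, C5-C6 breaks, C5-H5 breaks, and C6-H5 forms. The hydrogen thus passes from one ring carbon to its neighbour in the same step in which the bond between these carbons is given up. At the saddle point the reacting atoms C5, C6 and H5 form a ring of three atoms. How high is the barrier of such a step, and how much does the number move when another level is applied to the optimised structures? As for the convention, the level is B3LYP-D3(BJ)/def2-SVP in the gas phase and the energies are given in electronic energy, unless something else is named; a barrier is counted from the minimum at the reactant end of the path. Going through the levels by name, the calculation gives that the barrier in electronic energy above the minimum at the reactant end of the path in the gas phase, always with the saddle point and the minima on both sides as optimised at B3LYP-D3(BJ)/def2-SVP, comes to 101.9 kcal/mol at B3LYP-D3(BJ)/def2-SVP, 102.2 kcal/mol at B3LYP/def2-SVP and 107.2 kcal/mol at M06-2X/def2-TZVP. The two levels that carry the same functional and basis set differ in the dispersion term alone: at B3LYP-D3(BJ)/def2-SVP, in electronic energy, the D3(BJ) dispersion term moves the barrier, counted from the minimum at the reactant end of the path, by 0.3 kcal/mol, which counts as about the same. For the remaining level, set against B3LYP-D3(BJ)/def2-SVP, M06-2X/def2-TZVP//B3LYP-D3(BJ)/def2-SVP raises the barrier, counted from the minimum at the reactant end of the path, by 5.3 kcal/mol, both in electronic energy in the gas phase. What does ring opening cost between the two minima? At the geometry's own level the calculation gives a reaction energy in electronic energy between the minima at the two ends of the path at B3LYP-D3(BJ)/def2-SVP in the gas phase that comes to 66.8 kcal/mol. With the dispersion term left out, it gives a reaction energy in electronic energy between the minima at the two ends of the path at B3LYP/def2-SVP//B3LYP-D3(BJ)/def2-SVP in the gas phase that comes to 67.1 kcal/mol. The third level gives a reaction energy in electronic energy between the minima at the two ends of the path at M06-2X/def2-TZVP//B3LYP-D3(BJ)/def2-SVP in the gas phase that comes to 65.9 kcal/mol.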